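`FC(F)(F)[C:1]#[N+:2][O-:3].COC[C:5](C(=O)OC)=[CH2:8]`

Notes to self on this nitrile oxide step, starting with who sits where. C1 is the carbon of the nitrile oxide and carries a trifluoromethyl group. It is bonded to N2, and N2 is bonded to O3; N2 has the formal plus charge and O3 the formal minus. On the other partner the double bond is C5-C8. C5 carries a methoxymethyl group and a methyl ester group, and C8 is a methylene end with nothing else on it.

The reaction as drawn: `FC(F)(F)[C:1]#[N+:2][O-:3].COC[C:5](C(=O)OC)=[CH2:8]>>COC[C@@:5]1(C(=O)OC)[C:1](C(F)(F)F)=[N:2][O:3][CH2:8]1`

The step drawn here, read from left to right, is a 1,3-dipolar cycloaddition of a nitrile oxide to an alkene.

Reading the two sides against each other, C1-C5 forms and O3-C8 forms, which makes two new bonds. C5-C8 drops to a single bond. C1-N2 is drawn triple on the left and double on the right. O3-N2 is drawn single on both sides. The drawn product holds a five-membered ring. Going round it: C1, N2, O3, C8, C5, then back to C1. The trifluoromethyl group stays on C1, and the ester and methoxymethyl groups stay on C5, which is a stereocentre in the drawn product.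

Numbers come next, so the conventions go here. The bond orders are of Wiberg's kind, in the IAO basis. Unless something else is named, an energy here is an electronic energy at B3LYP-D3(BJ)/def2-SVP in the gas phase, and a barrier is counted from the complex of the two partners.

Take the atoms C1, C5, O3 and C8: how far apart do the two pairs stand at the first point worth noting, and at what energy? At 26% of the stretch of the path in which the bonds change the electronic energy at B3LYP-D3(BJ)/def2-SVP in the gas phase is 13.4 kcal/mol above the complex of the two partners, with C1-C5 at 2.37 Å (bond order 0.16), O3-C8 at 2.38 Å (0.16).

Where does the transition state lie? The transition state lies at 35% of the stretch of the path in which the bonds change.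

How far have the two forming bonds come there? The two forming bonds have made 27% of their change in bond order at the transition state, on average: by that measure (under 40% early, over 60% late) it is early; where it lies on the way, in per cent of the stretch, is another measure.

How high is that saddle point? The climb comes out as a 14.2 kcal/mol barrier in electronic energy above the complex of the two partners at B3LYP-D3(BJ)/def2-SVP in the gas phase. Beside it stands a 16.1 kcal/mol barrier in electronic energy above the complex of the two partners at ωB97M-V/def2-TZVP//B3LYP-D3(BJ)/def2-SVP in the gas phase.

Along the path the bonds change in one stage.

On the product side of the saddle point, the atoms to look at are again C1, C5, O3 and C8. At 76% of the stretch of the path in which the bonds change the electronic energy at B3LYP-D3(BJ)/def2-SVP in the gas phase is 6.5 kcal/mol below the complex of the two partners, with C1-C5 at 1.82 Å (bond order 0.77), O3-C8 at 1.84 Å (0.70). At 76% of that stretch the path is not yet at its end: the energy there lies 31.7 kcal/mol above the minimum at the product end of the path. The whole path comes to a reaction energy of -38.2 kcal/mol in electronic energy between the minima at the two ends of the path at B3LYP-D3(BJ)/def2-SVP in the gas phase. On the same geometries the more reliable ωB97M-V/def2-TZVP gives this step a reaction energy of -46.7 kcal/mol.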